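The first thought on seeing the structures would go to what sits on the carbon ends of each molecule. The reaction as drawn is `C=C/[CH:1]=[N+:4](/C)[CH2-:8].c1coc([C:6]#[CH:5])n1>>C=C[C@@H:1]1[N:4](C)[CH2:8][CH:5]=[C:6]1c1ncco1`. As drawn, from left to right, this step is a 1,3-dipolar cycloaddition of an azomethine ylide to an alkyne. Partner A is `C=C/[CH:1]=[N+:4](\[CH2-:8])C`, which bears C1, N4 and C8, and partner B is `[CH:5]#[C:6]c1ncco1`, which bears C5 and C6.

In partner A, N4 carries a methyl group and a formal positive charge. It is doubly bonded to C1, which bears a vinyl group, and singly bonded to C8, a methylene end with a formal negative charge. In partner B, the terminal carbon C5 carries a hydrogen, and C6 is attached to the oxazole ring at the ring carbon that lies between oxygen and nitrogen. Two bonds form, C1-C6 and C8-C5, and they close a ring of five atoms: C1, N4, C8, C5 and C6. In the product, C1-N4 drops to a single bond, and the triple bond between C5 and C6 is drawn as a double bond.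

The forecaster judged partner A to be a non-stabilized ylide, with only the vinyl group on C1 to extend its conjugation mildly. Such a dipole should be high in energy and very reactive, and its intrinsic barrier should be low. The forecaster reasoned that the oxazole ring would withdraw electrons and leave C5 as the more electrophilic end of the triple bond. The unsubstituted C8 should be the most nucleophilic carbon of the ylide, and C8-C5 should therefore be the more advanced of the two new bonds. The forecaster expected C1-C6 to lag well behind, since it joins two substituted carbons. Both new bonds should still be long at the transition state. The forecaster concluded that a reactive dipole and a large exergonicity would make the transition state early. The barrier above the complex of the two partners should come mainly from the entropic cost of organizing them, and electronic reorganization should matter less.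

The calculation locates a saddle point with a single imaginary frequency of 264i cm-1. At the end that carries the vinyl group and the oxazole ring, the optimised structure has C1-C6 measuring 2.82 Å at the transition state. The forecast of 2.55 Å for C1-C6 came out 0.27 Å too short. At the other end of the new ring, the same structure has C8-C5 measuring 2.32 Å. The forecast of 2.25 Å for C8-C5 came out 0.07 Å too short, which counts as a hit. The ring of the product has C1-C6 measuring 1.52 Å at the product end of the path and C8-C5 measuring 1.50 Å. The imaginary mode itself divides the motion of the two new bonds: C1-C6 makes up 6% of the stretching of the two forming bonds in the imaginary mode, and C8-C5 makes up 94% of the stretching of the two forming bonds in the imaginary mode.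

Distances alone leave open how much bonding is present at the saddle point. By bond order is meant the Wiberg bond order in the IAO basis, by charge the IAO charge, at B3LYP-D3(BJ)/def2-SVP. In these terms the saddle point has a C1-C6 bond order of 0.10 at the transition state and a C8-C5 bond order of 0.27. The bonds that the partners bring along stand at a C1-N4 bond order of 1.33, a C6-C5 bond order of 2.56 and an N4-C8 bond order of 1.31. C1-C6 has covered 8% of the way to its product bond order, and C8-C5 has covered 23% of the way to its product bond order. On average the two forming bonds stand at 16% of their change in bond order. The blind forecast that the transition state would be early holds: the saddle point is early. Along the path the bonds change in one stage, and along the path C8-C5 changes before C1-C6.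

The energies remain to be looked at. Unless something else is named, an energy here is a free energy (harmonic, 1 M) at M06-2X/def2-TZVP on geometries from B3LYP-D3(BJ)/def2-SVP in the gas phase and a barrier is counted from the complex of the two partners. Among the frontier orbitals, the calculation places the HOMO of partner A at -4.2 eV at B3LYP-D3(BJ)/def2-SVP and the LUMO of partner B at -1.3 eV at B3LYP-D3(BJ)/def2-SVP. The opposite pairing consists of the HOMO of partner B at -6.8 eV at B3LYP-D3(BJ)/def2-SVP and the LUMO of partner A at -0.9 eV at B3LYP-D3(BJ)/def2-SVP. The gap from the HOMO of partner A to the LUMO of partner B at B3LYP-D3(BJ)/def2-SVP, 2.9 eV, is smaller than the gap from the HOMO of partner B to the LUMO of partner A at B3LYP-D3(BJ)/def2-SVP, 5.9 eV. The charges at the saddle point give the direction of the flow between the two molecules: partner A has given up 0.22 e of charge at the transition state, and partner B has taken up 0.22 e of charge at the transition state.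

What remains is the energy profile of the step. From end to end, the path has a reaction energy that comes to -67.3 kcal/mol in free energy (harmonic, 1 M) between the minima at the two ends of the path at M06-2X/def2-TZVP//B3LYP-D3(BJ)/def2-SVP in the gas phase. The pass on the way there stands at a barrier of 6.7 kcal/mol in free energy (harmonic, 1 M) above the complex of the two partners at M06-2X/def2-TZVP//B3LYP-D3(BJ)/def2-SVP in the gas phase. The blind forecast of 14.5 kcal/mol for the barrier in free energy (harmonic, 1 M) above the complex of the two partners at M06-2X/def2-TZVP//B3LYP-D3(BJ)/def2-SVP in the gas phase came out 7.8 kcal/mol too high.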